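What barrier does the step `CC(C)O[C:5](=[O:8])[CH:9]=[C:2]=[O:10].C[C:7]#[CH:1]>>CC(C)O[c:5]1[o:8][cH:1][c:7](C)[c:2](=[O:10])[cH:9]1` face, how long are its two forming bonds at the transition state, and where along the path does that transition state lie?

The forecaster could see the structures, the bonds that change, the level and the medium; it could see no number of the calculation. The step drawn here, read from left to right, is a [4+2] cycloaddition of an alpha-oxoketene with an alkyne to a 4H-pyran-4-one. Partner A is `CC(C)O[C:5](=[O:8])[CH:9]=[C:2]=[O:10]`, which bears C2, C5, O8, C9 and O10, and partner B is `[CH:1]#[C:7]C`, which bears C1 and C7. In partner A, C2 is the central ketene carbon and bears O10. C5 bears O8 and the isopropoxy group, and C9 stands between C5 and C2. In partner B, the methyl group stands on C7 and C1 is the terminal alkyne carbon. Two bonds form, O8-C1 and C2-C7. The product carries a six-membered ring.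

The forecaster pictured partner A as a four-atom heterodiene running from O8 through C5 and C9 to C2. The forecaster reasoned that C2 would be strongly electrophilic and eager to bond, while O8 would be a poor nucleophile toward an unactivated alkyne carbon. It expected O8 to engage only once the ketene end had committed. The two new bonds should then differ at the transition state, with C2-C7 well along and O8-C1 still long. The forecaster argued that the methyl group on C7 would make that carbon the better donor toward C2, which is probably mistaken, since a methyl group on an alkyne usually makes the far carbon, here C1, the better donor. The forecaster thought that partner B would be a stiff, weakly polarized alkyne with no activating group, and that the step should therefore be demanding. It reasoned that the reactivity of the ketene carbon and the energy gained on ring closure would ease that demand. The forecaster reasoned that ring closure would release energy and pull the saddle point back toward the reactants. It concluded that the transition state would be central.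

The path has a single stage. Barriers are counted from the complex of the two partners; unless something else is named they are given in enthalpy, in the gas phase, at ωB97X-D/def2-SVP//B3LYP-D3(BJ)/def2-SVP. Among the frontier orbitals, the gap from the HOMO of partner B to the LUMO of partner A at B3LYP-D3(BJ)/def2-SVP, 5.6 eV, is smaller than the gap from the HOMO of partner A to the LUMO of partner B at B3LYP-D3(BJ)/def2-SVP, 8.5 eV. The climb divides into distortion and interaction: the 19.8 kcal/mol of electronic energy to distort partner A, the 13.3 kcal/mol of electronic energy to distort partner B and the electronic interaction energy of -14.1 kcal/mol between them add up to the barrier of 19.0 kcal/mol in electronic energy above the separated molecules at B3LYP-D3(BJ)/def2-SVP in the gas phase. The electronic distortion energy of partner A at B3LYP-D3(BJ)/def2-SVP in the gas phase, 19.8 kcal/mol, is larger than that of partner B, 13.3 kcal/mol. The height asked for in the question is a barrier of 27.7 kcal/mol in enthalpy above the complex of the two partners at ωB97X-D/def2-SVP//B3LYP-D3(BJ)/def2-SVP in the gas phase. The blind forecast of 24.0 kcal/mol for the barrier in enthalpy above the complex of the two partners at ωB97X-D/def2-SVP//B3LYP-D3(BJ)/def2-SVP in the gas phase lies 3.7 kcal/mol under the calculated value.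

Now the two forming bonds. The optimised structure has O8-C1 at 2.20 Å at the transition state. The forecast of 2.45 Å for O8-C1 is 0.25 Å longer than the calculated value. The carbon-carbon bond has C2-C7 at 2.13 Å. The forecast of 2.05 Å for C2-C7 is 0.08 Å shorter than the calculated value and counts as a hit. The finished ring has O8-C1 at 1.37 Å at the product end of the path and C2-C7 at 1.49 Å.

What remains is the place of the saddle point on the path. Charges are IAO charges and bond orders are Wiberg bond orders in the IAO basis, at B3LYP-D3(BJ)/def2-SVP. Within the frame of partner A the calculation has a bond order of 1.17 for C5-C9 at the transition state, a bond order of 1.56 for O8-C5 and a bond order of 1.49 for C9-C2. The alkyne bond and the ketene carbonyl come in at a bond order of 2.47 for C1-C7 and a bond order of 1.90 for C2-O10. For the forming bonds, O8-C1 has made 16% of its change in bond order, and C2-C7 has made 31% of its change in bond order. The two forming bonds have made 24% of their change in bond order on average. The blind forecast that the transition state would be central does not hold: the saddle point is early.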